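A: How high is the barrier of this step, and how far does the number differ from one level of theory to another?

B: Begin with what the drawn structures show. In `[NH2:2][CH:5]=[CH2:1]`, C5 carries the amino group with N2, and C1 is the methylene end of the double bond. In `[H]/[N:6]=[CH:7]/C=C`, C7 carries a vinyl group and is doubly bonded to N6, which bears one hydrogen. Now look at the product, `[H]/[N:2]=[CH:5]/[CH2:1][CH:7](C=C)[NH2:6]`. There C1 links C5 and C7, C7 carries the vinyl group and an amino group with N6, and N2 is doubly bonded to C5.

So C1-C7 forms, N2-H2 breaks, and H2-N6 forms. In the same step C5-C1 drops to a single bond, N2-C5 rises to a double bond, and C7-N6 drops to a single bond. At the saddle point the reacting atoms form a ring of six atoms: C1, C5, N2, H2, N6 and C7.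

The saddle point and the minima on both sides were optimised at B3LYP-D3(BJ)/def2-SVP, in the gas phase. Every other level here is a single point on those geometries. Two questions are open. How high is the barrier at the geometry's own level? And what do the other levels give for this same saddle point?

Now the energies. Unless something else is named, an energy here is an electronic energy at B3LYP-D3(BJ)/def2-SVP in the gas phase, and a barrier is counted from the separated molecules. For the geometry's own level, the calculation gives a barrier in electronic energy above the separated molecules at B3LYP-D3(BJ)/def2-SVP in the gas phase that comes to 15.7 kcal/mol.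

What does B3LYP/def2-SVP make of the same structures? It yields a barrier in electronic energy above the separated molecules at B3LYP/def2-SVP//B3LYP-D3(BJ)/def2-SVP in the gas phase that comes to 21.9 kcal/mol. Set against B3LYP-D3(BJ)/def2-SVP, B3LYP/def2-SVP//B3LYP-D3(BJ)/def2-SVP raises the barrier, counted from the separated molecules, by 6.2 kcal/mol, both in electronic energy in the gas phase.

Which barrier belongs to M06-2X/def2-TZVP? The single point there comes out as a barrier in electronic energy above the separated molecules at M06-2X/def2-TZVP//B3LYP-D3(BJ)/def2-SVP in the gas phase that comes to 23.2 kcal/mol. Set against B3LYP-D3(BJ)/def2-SVP, M06-2X/def2-TZVP//B3LYP-D3(BJ)/def2-SVP raises the barrier, counted from the separated molecules, by 7.6 kcal/mol, both in electronic energy in the gas phase.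

And ωB97M-V/def2-TZVP, the remaining level? On these geometries the calculation has a barrier in electronic energy above the separated molecules at ωB97M-V/def2-TZVP//B3LYP-D3(BJ)/def2-SVP in the gas phase that comes to 24.7 kcal/mol. Set against B3LYP-D3(BJ)/def2-SVP, ωB97M-V/def2-TZVP//B3LYP-D3(BJ)/def2-SVP raises the barrier, counted from the separated molecules, by 9.0 kcal/mol, both in electronic energy in the gas phase.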